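Start with the groups, as you can read them in `ClC=[C:7]=[O:9].O=[C:1]=[CH:4]C(F)(F)F>>O=[C:1]1[O:9]/[C:7](=C\Cl)[C@H:4]1C(F)(F)F`: a chlorine sits next to C7, on the carbon double-bonded to it, and a trifluoromethyl group sits directly on C4, beside one hydrogen. As drawn, from left to right, this step is a [2+2] cycloaddition of two ketenes to a 4-alkylidene beta-lactone (the diketene type).

What is each molecule, and which of its atoms react? The first is chloroketene, `ClC=[C:7]=[O:9]`. Its reacting pair is C7 and O9, the carbon-oxygen double bond of the ketene, while the carbon with the chlorine and one hydrogen takes part in no bond change as drawn. The second is trifluoromethylketene, `O=[C:1]=[CH:4]C(F)(F)F`. Its reacting pair is C1 and C4, the carbon-carbon double bond of the ketene, and the oxygen on C1 stays a carbonyl oxygen.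

Which bonds change? Two bonds form between the molecules: C4-C7 forms between two carbons, and C1-O9 forms between a carbon and an oxygen. In the same step C4-C1 drops to a single bond, and C7-O9 drops to a single bond.

What is new in the product, `O=[C:1]1[O:9]/[C:7](=C\Cl)[C@H:4]1C(F)(F)F`? It holds a four-membered ring of C1, O9, C7 and C4. C1 is now the lactone carbonyl carbon, with O9 in the ring and its own oxygen outside it. C7 bears O9 and C4 and keeps its exocyclic double bond to the chlorine-bearing carbon. C4 is drawn as a stereocentre and bears the trifluoromethyl group and its hydrogen.

Electronic energies in the gas phase, barriers from the separated molecules; both levels on geometries from B3LYP-D3(BJ)/def2-SVP. This step's barrier is 19.0 kcal/mol at B3LYP-D3(BJ)/def2-SVP and 21.4 kcal/mol at B3LYP-D3(BJ)/def2-TZVP: it moves by +2.4 kcal/mol. Its class, 266 steps computed alike, has a median of +2.5 kcal/mol for that change, with eight of ten from +1.2 kcal/mol to +3.4 kcal/mol: this step lies inside that span. For a next step of this class computed alike: add the class's median to the barrier at B3LYP-D3(BJ)/def2-SVP and allow for 1.3 kcal/mol: so near the sum came to the barrier at B3LYP-D3(BJ)/def2-TZVP in eight of ten or more of these steps. For this step too the sum came within the allowance: 21.5 kcal/mol, 0.1 kcal/mol from its barrier at B3LYP-D3(BJ)/def2-TZVP.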